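In `Clc1cccc(-[n:3]2[n:8][n:6][c:5](-c3ccccc3)[n:7]2)c1>>Clc1cccc([N-:3][N+:7]#[C:5]c2ccccc2)c1.[N:8]#[N:6]`, C5-N6 and N3-N8 have to break, and C5-N7 and N8-N6 gain bond order.

As drawn, from left to right, this step is a loss of dinitrogen from a 2,5-disubstituted tetrazole to a nitrile imine.

What is the reactant? It is one molecule, and its centre is a five-membered ring of four nitrogen atoms and one carbon atom. The atoms stand in the order N3, N8, N6, C5, N7 round that ring, and N7 is bonded back to N3.

What sits at these atoms? N3 bears a chlorophenyl ring, with the chlorine meta to the carbon attached to N3. C5 bears an unsubstituted phenyl ring. N6, N7 and N8 carry no substituent at all. N7 stands between the two substituted atoms, bonded to N3 on one side and to C5 on the other.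

Which bonds are lost? N8 and N6 are neighbours, and each is tied to the rest of the ring by one bond: N8 to N3, and N6 to C5. N3-N8 breaks. C5-N6 breaks. The ring opens at both places, and the pair N8 and N6 leaves as a molecule of its own.

Does any bond form between atoms that are apart in the reactant? None does. C5-N7 and N8-N6 are both ring bonds in the reactant, and both are drawn as triple bonds in the products.

What is new in the larger product? It has no ring of nitrogen atoms left, only an open chain of N3, N7 and C5, with the triple bond between N7 and C5, a positive formal charge on N7 and a negative formal charge on N3. The other product, dinitrogen, carries no substituent.

Both barriers count from the reactant at its lowest located minimum, at B3LYP-D3(BJ)/def2-SVP, with geometries and harmonic frequencies of that level, as an ideal gas at 298.15 K and 1 atm; in this class one molecule passes through the saddle point.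

The Gibbs free energy of activation is the electronic barrier plus the changes in zero-point energy and thermal enthalpy, plus the entropy term, which is minus the temperature times the change in entropy.

In electronic energy 37.7 kcal/mol, in free energy 32.9 kcal/mol: this reaction's correction comes to -4.8 kcal/mol.

By itself the entropy term is -1.9 kcal/mol: on one molecule's way to the saddle point, translation and nearly all rotation stay as they were.

Over 197 counted reactions of the class: a median of -4.7 kcal/mol, -5.0 kcal/mol to -4.1 kcal/mol for four in five; here it lies inside that range.

Among these reactions a correction of -4.7 kcal/mol brought the electronic barrier to the one in free energy, within a margin of 0.6 kcal/mol, in at least four cases in five.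

37.7 kcal/mol less 4.7 kcal/mol leaves 33.0 kcal/mol; computed: 32.9 kcal/mol; the gap, 0.1 kcal/mol, lies inside the margin.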